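The reactant `[H]/[N:2]=[C:8]1\OC[C@@H]2[C@H]1[CH2:5]2` is a five-membered ring that holds one oxygen and is fused to a cyclopropane. C8 is the ring carbon that carries the exocyclic double bond to N2, and it is also bonded to the ring oxygen and to one of the two fusion carbons. N2 bears one hydrogen. C5 is the methylene carbon of the cyclopropane, bonded to both fusion carbons, and H5 is one of its two hydrogens.

What must happen to reach `C1O[C@@:8]2([NH2:2])[C@H]3[C@@H]1[C@H:5]32`? C5-H5 breaks, N2-H5 forms, and C8-C5 forms. N2-C8 drops to a single bond, so N2 ends as an amino group on C8. The new carbon-carbon bond closes a second three-membered ring that shares an edge with the old one. The reacting atoms N2, C8, C5 and H5 make up a ring of four atoms in the transition state.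

What would one expect from the structures alone? The forecaster reasoned that a hydrogen crossing a tight four-atom cycle would be costly, and it reasoned that the bond from the cyclopropane carbon to hydrogen would be hard to break. The forecaster judged that the small rings of the product would add to the cost, so it expected a very large barrier. The forecaster thought that the product would lie high in energy, so it expected a late transition state. On the sequence the forecaster argued that the hydrogen should leave the saturated carbon before nitrogen could capture it. The forecaster pictured the carbon-carbon closure as a second phase behind the single transition state, so it expected a path in two stages.

How are the quantities along the path defined? For the energies, barriers are counted from the minimum at the reactant end of the path; unless something else is named they are given in electronic energy, in the gas phase, at B3LYP-D3(BJ)/def2-SVP. For the bonds, the bond orders are of Wiberg's kind, in the IAO basis.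

Where does the hydrogen stand near the top of the path? The calculation gives a point there: at 25% of the stretch of the path in which the bonds change the electronic energy at B3LYP-D3(BJ)/def2-SVP in the gas phase is 89.7 kcal/mol above the minimum at the reactant end of the path, with C8-C5 at 2.30 Å (bond order 0.06), N2-H5 at 1.07 Å (0.72), C5-H5 at 2.04 Å (0.16).

How high is the top itself? The calculation gives a 91.2 kcal/mol barrier in electronic energy above the minimum at the reactant end of the path at B3LYP-D3(BJ)/def2-SVP in the gas phase. Single points on the same geometries give a 91.4 kcal/mol barrier in electronic energy above the minimum at the reactant end of the path at ωB97M-V/def2-TZVP//B3LYP-D3(BJ)/def2-SVP in the gas phase. On the height: the blind forecast of 70.0 kcal/mol for the barrier in electronic energy above the minimum at the reactant end of the path at B3LYP-D3(BJ)/def2-SVP in the gas phase came out 21.2 kcal/mol too low.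

Where on the path does the top lie? By the calculation, the transition state comes at 19% of the stretch of the path in which the bonds change. On its position: the blind forecast that the transition state would be late does not hold: judged by how far the bond changes have come, the transition state is central.

In what sequence do the two bonds to H5 change? By the calculation, C5-H5 reaches half of its change at 15% of the stretch of the path in which the bonds change, and N2-H5 reaches half of its change at 16% of that stretch. On this pair: the blind forecast that C5-H5 would change before N2-H5 along the path does not hold: along the path C5-H5 and N2-H5 change together.

What about the carbon-carbon bond? By the calculation, C8-C5 reaches half of its change at 68% of the stretch of the path in which the bonds change. Against the hydrogen transfer, along the path N2-H5 changes before C8-C5, and along the path C5-H5 changes before C8-C5.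

Does this sequence split the path? On its shape: the blind forecast that the path would run in two stages does not hold: the path runs in one stage.

What remains to look at is the distance between C8 and C5 near the product end, where the calculation gives a closing point: at 98% of the stretch of the path in which the bonds change the electronic energy at B3LYP-D3(BJ)/def2-SVP in the gas phase is 49.4 kcal/mol above the minimum at the reactant end of the path, with C8-C5 at 1.75 Å (bond order 0.76), N2-H5 at 1.02 Å (0.92), C5-H5 at 2.94 Å (0.00).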